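A blind forecast has no number of the calculation to work from: no energy, no length, no charge. The forecaster could see only the structures, the bonds that change, the level and the medium. The step as drawn is `C[CH:6]=[N+:1]=[N-:2].CS(=O)(=O)[C:3](C)=[CH2:4]>>CS(=O)(=O)[C@@:3]1(C)[N:2]=[N:1][C@@H:6](C)[CH2:4]1`. As drawn, from left to right, this step is a 1,3-dipolar cycloaddition of a diazo compound to an alkene. Partner A is `C[CH:6]=[N+:1]=[N-:2]`, which bears N1, N2 and C6, and partner B is `[CH2:4]=[C:3](C)S(C)(=O)=O`, which bears C3 and C4.

In partner A, C6 bears a methyl group and a hydrogen, N1 stands between C6 and N2 with a formal positive charge, and N2 is the terminal atom with a formal negative charge. In partner B, C3 bears a methyl group and a methylsulfonyl group, and C4 is a methylene end. Two bonds form, C6-C4 and N2-C3. C6-N1 drops to a single bond, and C4-C3 drops to a single bond. The product ring has five atoms: C3, N2, N1, C6 and C4. A double bond links N1 and N2 in that ring, and the formal charges of the drawn reactant are gone.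

From these structures the forecaster reasoned that C6 would be the nucleophilic end of the dipole. It reasoned that the sulfonyl group would make C4 the electrophilic site, because negative charge developing on C3 should be stabilised by that group. The forecaster expected C6-C4 to be fairly developed at the transition state. The forecaster argued that the methyl and sulfonyl groups on C3 should keep the approaching N2 at a long distance from C3. The forecaster expected an early transition state with a geometry still close to the separated molecules. The forecaster reasoned that the height of the barrier should come from an activated alkene meeting a reasonably nucleophilic dipole. The forecaster thought that the methyl group on C6 should raise the nucleophilicity of that carbon slightly. The forecaster expected the substitution on both partners to put the barrier above those of the most reactive pairings.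

Now the calculation. At the saddle point the reacting atoms form a ring of five atoms. The optimised structure there has a single imaginary frequency of 413i cm-1. The path runs in one stage. How long are the two new contacts at this point? The saddle point shows C6-C4 measuring 2.22 Å at the transition state. The forecast of 2.20 Å for C6-C4 came out 0.02 Å too short, which counts as a hit. Across the ring, the structure has N2-C3 measuring 2.40 Å. The forecast of 2.70 Å for N2-C3 came out 0.30 Å too long. The closed ring has C6-C4 measuring 1.54 Å at the product end of the path and N2-C3 measuring 1.49 Å. How does the imaginary mode divide its motion? C6-C4 makes up 68% of the stretching of the two forming bonds in the imaginary mode, and N2-C3 makes up 32% of the stretching of the two forming bonds in the imaginary mode.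

The charges are IAO charges and the bond orders are of Wiberg's kind, in the IAO basis, at B3LYP-D3(BJ)/def2-SVP. How far have the bonds come? The two forming bonds stand at a bond order of 0.35 for C6-C4 at the transition state and a bond order of 0.23 for N2-C3. Within the old framework of the partners there are a bond order of 1.30 for C6-N1, a bond order of 1.58 for C4-C3 and a bond order of 2.29 for N1-N2. C6-C4 has made 35% of its change in bond order, and N2-C3 has made 23% of its change in bond order. On average the two forming bonds stand at 29% of their change in bond order, with a synchronicity of 0.80 at the transition state. The blind forecast that the transition state would be early holds: this is an early transition state.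

The energies remain. Here unless the sentence names something else, read every energy as electronic energy at ωB97M-V/def2-TZVP on geometries from B3LYP-D3(BJ)/def2-SVP in the gas phase and every barrier as measured from the separated molecules. Where do the frontier orbitals of the two molecules lie? The calculation places the HOMO of partner A at -5.7 eV at B3LYP-D3(BJ)/def2-SVP and the LUMO of partner A at -1.2 eV at B3LYP-D3(BJ)/def2-SVP. For the other molecule it places the HOMO of partner B at -7.7 eV at B3LYP-D3(BJ)/def2-SVP and the LUMO of partner B at -1.0 eV at B3LYP-D3(BJ)/def2-SVP. The gap from the HOMO of partner A to the LUMO of partner B at B3LYP-D3(BJ)/def2-SVP, 4.7 eV, is smaller than the gap from the HOMO of partner B to the LUMO of partner A at B3LYP-D3(BJ)/def2-SVP, 6.5 eV. How much energy separates the two sides of the step? The computed profile ends with a -44.4 kcal/mol reaction energy between the separate, relaxed molecules of the two sides, in electronic energy at ωB97M-V/def2-TZVP//B3LYP-D3(BJ)/def2-SVP in the gas phase. How high is the climb to the saddle point? With the saddle point and the minima on both sides kept as optimised at B3LYP-D3(BJ)/def2-SVP, the barrier in electronic energy above the separated molecules in the gas phase comes to 3.3 kcal/mol at B3LYP-D3(BJ)/def2-SVP, 5.2 kcal/mol at M06-2X/6-31G(d), 9.0 kcal/mol at M06-2X/def2-TZVP, 10.5 kcal/mol at ωB97X-D/def2-TZVP and 7.9 kcal/mol at ωB97M-V/def2-TZVP. The blind forecast of 12.5 kcal/mol for the barrier in electronic energy above the separated molecules at ωB97M-V/def2-TZVP//B3LYP-D3(BJ)/def2-SVP in the gas phase came out 4.6 kcal/mol too high.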